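`C[SiH2:8][CH2:4]/[CH:6]=[CH:1]/c1cccc([N+](=O)[O-])c1>>C[SiH2:8][C@H:1](c1cccc([N+](=O)[O-])c1)[CH:6]=[CH2:4]`

`C[SiH2:8][CH2:4]/[CH:6]=[CH:1]/c1ccc(F)cc1>>C[SiH2:8][C@H:1](c1ccc(F)cc1)[CH:6]=[CH2:4]`

The two reactions drawn here belong to one class: read from left to right, each is a 1,3-silyl shift of an allylsilane.

What stays the same in both: the reacting skeleton. Each reactant has a chain of silicon and three carbons. Si8 carries one methyl group and two hydrogens and is bonded to C4, a methylene carbon; C4 is bonded to C6, and C6 is double-bonded to C1, which bears an aryl ring. The bond changes are the same for both reactions, so I note them once. Si8-C1 forms and Si8-C4 breaks, which puts silicon two carbons along the chain from where it started. As drawn, C6-C1 drops to a single bond and C4-C6 rises to a double bond.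

The one difference is on the aryl ring. The 3-nitrophenyl member has a nitro group meta to the ring carbon bonded to C1; the 4-fluorophenyl member has a fluorine para to that carbon. So the ring sits directly on C1, an atom that gains a bond, and the changed group stands out on the ring, off the reacting atoms. Each product is an isomer of its reactant: C1 holds Si8, the aryl ring, C6 and one hydrogen, a stereocentre as drawn, and C6 and C4 make a terminal vinyl group.

Gaps of 1.0 kcal/mol or less are left uncalled; the barriers are told in electronic energy, all of them at B3LYP-D3(BJ)/def2-SVP; either member's barrier starts from the reactant at its lowest located minimum; one set of geometries, from the gas phase, serves both media.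

In the gas phase the barrier is 46.5 kcal/mol for the 3-nitrophenyl member and 47.9 kcal/mol for the 4-fluorophenyl member; between the two lies a gap of 1.4 kcal/mol, the 3-nitrophenyl member being the lower.

The barriers in a conductor-like polarizable continuum model of acetonitrile are 45.5 kcal/mol for the 3-nitrophenyl member and 46.8 kcal/mol for the 4-fluorophenyl member: the two lie 1.3 kcal/mol apart, and the 3-nitrophenyl member has the lower barrier.

Set against the gas phase, the conductor-like model of acetonitrile moves the 3-nitrophenyl member's barrier by -1.0 kcal/mol and the 4-fluorophenyl member's by -1.1 kcal/mol; the gap, the 4-fluorophenyl member's barrier less the 3-nitrophenyl member's, goes from +1.4 kcal/mol to +1.3 kcal/mol: a move of 0.1 kcal/mol.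

Taking the counted pairs of the class together, 245 pairs of 186 reactions, the sizes of the moves have these medians: 1.1 kcal/mol for a barrier, 0.3 kcal/mol for a gap; for eight of ten gaps the move is 0.9 kcal/mol or less; 158 of the pairs have a gap that is called in the gas phase: in the conductor-like model of acetonitrile the order is kept in 152 of these, turned round in none and too close to call in 6; the count holds this pair too.

As for a further pair of this class, the gap in the gas phase carries over to the conductor-like model of acetonitrile as it is, within 0.9 kcal/mol in eight cases of ten; the barriers themselves move at least twice as far: 1.1 kcal/mol in the median against 0.3 kcal/mol; the 0.9 kcal/mol comes from the spread of the gaps' moves and holds nothing of the error of the continuum model.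

This pair's gap moves by 0.1 kcal/mol, within the 0.9 kcal/mol that eight of ten keep; the order of the two holds, with the 3-nitrophenyl member the lower in the gas phase as in the conductor-like model of acetonitrile.

How often such an estimate holds was counted on some computed cases of the class; for further cases it may hold less often.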